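All the forecaster could see was the drawing of the step, with the bonds that change marked on it, and it had no number from the calculation. That drawing is `COC(=O)C[C:8]1=[C:7](C(=O)OC)[C@H:9]2O[C@@H:4]1[CH:5]=[CH:2]2>>COC(=O)C[C:8]#[C:7]C(=O)OC.o1[cH:9][cH:2][cH:5][cH:4]1`. The step drawn here, read from left to right, is a retro-Diels-Alder loss of an alkyne from a 7-oxanorbornadiene to a furan.

Read the left side of the drawing to begin with. C9 and C4 are the two bridgehead carbons, tied to each other through the ring oxygen. C2 and C5 carry the ring's plain double bond, with C2 joined to C9 and C5 joined to C4. The other bridge holds the double bond C8-C7. C7 carries its ester group directly, and C8 carries an ester group at the end of a methylene. On the right side, C7 and C8 are the two ends of an alkyne, and C9, C2, C5, C4 and the oxygen make up a furan ring. Two bonds break, C9-C7 and C4-C8.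

The forecaster reasoned that both bonds should go in one concerted event. It thought the cost of cutting them would be set against the gain from forming the furan. The forecaster reasoned that the ester on C7 should steady the growing pi system at C7 as C9-C7 lengthened. It thought the ester on C8 would be insulated by its methylene and act only as a weak inductive acceptor. The forecaster expected the two breaking bonds to stretch unequally, and it expected C9-C7 to be a little the longer. Both lengths should lie in the range of a concerted cleavage. The forecaster reasoned that the furan and alkyne pair would lie above the bicyclic adduct, so the transition state should sit around the midpoint of the path. It expected that position to be central, with the triple bond still incomplete. The forecaster judged that fragmentations of this kind would run under moderate heating, and it inferred its barrier from that.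

Now the optimised structures. The saddle point has a single imaginary frequency of 451i cm-1. The reactant has a C9-C7 distance of 1.55 Å at the reactant end of the path, and the saddle point has a C9-C7 distance of 2.31 Å at the transition state. The forecast of 2.26 Å for C9-C7 came out 0.05 Å too short, which counts as a hit. For the other breaking bond, the reactant has a C4-C8 distance of 1.55 Å at the reactant end of the path, and the saddle point has a C4-C8 distance of 2.00 Å at the transition state. The forecast of 2.18 Å for C4-C8 came out 0.18 Å too long. Motion across the saddle comes next: C9-C7 makes up 31% of the stretching of the two breaking bonds in the imaginary mode, and C4-C8 makes up 69% of the stretching of the two breaking bonds in the imaginary mode.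

To put a measure on the bonds, bond orders are Wiberg bond orders in the IAO basis and charges are IAO charges, at B3LYP-D3(BJ)/def2-SVP. The saddle point has C9-C7 with a bond order of 0.29 at the transition state, beside C4-C8 with a bond order of 0.47. Inside the ring the calculation has C9-C2 with a bond order of 1.33, C5-C4 with a bond order of 1.26 and C2-C5 with a bond order of 1.55. Between the alkyne ends stands C8-C7 with a bond order of 2.29. Along the path the bonds change in one stage. C9-C7 has made 69% of its change in bond order at the transition state, and C4-C8 has made 51% of its change in bond order. The two breaking bonds have made 60% of their change in bond order on average. The blind forecast that the transition state would be central does not hold: the transition state is late.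

That leaves the energy. Unless something else is named, an energy here is an electronic energy at ωB97M-V/def2-TZVP on geometries from B3LYP-D3(BJ)/def2-SVP in the gas phase, and a barrier is counted from the reactant at its lowest located minimum. The calculation gives the step a 24.2 kcal/mol reaction energy in electronic energy between the separate, relaxed molecules of the two sides at ωB97M-V/def2-TZVP//B3LYP-D3(BJ)/def2-SVP in the gas phase. The climb comes out as a barrier in electronic energy above the reactant at its lowest located minimum at ωB97M-V/def2-TZVP//B3LYP-D3(BJ)/def2-SVP in the gas phase that comes to 44.8 kcal/mol. The blind forecast of 28.0 kcal/mol for the barrier in electronic energy above the reactant at its lowest located minimum at ωB97M-V/def2-TZVP//B3LYP-D3(BJ)/def2-SVP in the gas phase came out 16.8 kcal/mol too low.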